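Reading the drawing of `O=CC[NH:5][CH:7]=O>>[H][H].O=CC[N:5]=[C:7]=O`: N5 bears H5, a methylene carbon and C7, and C7 bears H7 and a doubly bonded oxygen. A class here gathers steps in which the same bonds change; in this step a hydrogen-hydrogen bond forms, a carbon-hydrogen bond breaks, a hydrogen-nitrogen bond breaks and a carbon-nitrogen single bond becomes a double bond; its fellow members are steps that start from one molecule, from two public data sets, recomputed here. The class takes in which changing bonds share an atom and leaves out all else in a structure; in size the members go up to 8 non-hydrogen atoms. The reactant `O=CC[NH:5][CH:7]=O` is a single open-chain molecule. C7 with its oxygen and H7 is a formyl group on nitrogen, so N5 and C7 belong to a secondary amide. The methylene carbon on N5 links that amide to an aldehyde group at the other end of the chain. H5 and H7 sit on neighbouring atoms, joined through the N5-C7 bond. The bond that forms is H5-H7, between these two hydrogens, and it makes dihydrogen `[H][H]`. C7-H7 breaks and N5-H5 breaks, and N5-C7 rises to a double bond. At the saddle point the reacting atoms H5, H7, C7 and N5 make up a ring of four atoms. The other product is `O=[C:7]=[N:5]CC=O`, which carries an isocyanate group at the end of the chain: N5 now bears just the methylene carbon and C7, and C7 carries two double bonds, one to N5 and one to oxygen. Measured from the minimum at the reactant end of the path, the two barriers share one level, B3LYP-D3(BJ)/def2-SVP in the gas phase, which also gave geometries and harmonic frequencies; in this class one molecule passes through the saddle point. The zero-point energy is the vibrational energy left at absolute zero; the saddle point's share less the starting point's is added to the electronic barrier. This step has an electronic barrier of 84.1 kcal/mol; with zero-point energy it stands at 77.4 kcal/mol: a correction of -6.7 kcal/mol. Four in five of 50 counted steps of the class show a correction from -8.1 kcal/mol to -6.3 kcal/mol, median -6.8 kcal/mol; this step's correction lies inside that range. With only the electronic barrier of a further step in hand: take off 6.8 kcal/mol, keep 1.3 kcal/mol as margin; at least four of five counted steps lay inside. Here: 77.3 kcal/mol with the median correction, 77.4 kcal/mol by the calculation: 0.1 kcal/mol apart, inside the margin.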